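At the transition state of this step, which oxygen holds the hydrogen that changes partners?

The reaction as drawn: `C/C=C(/C)C(=O)O[C@@H]1[C@H]2C(C)(C)CCC[C@]2(C)[C@@H](/C=C/C(C)=O)[C@](C)([OH:4])[C@H]1O.CC(C)[C:2](=O)[n+:1]1ccc(N2CCCC2)cc1.CC(=O)[O-:5]>>C/C=C(/C)C(=O)O[C@@H]1[C@H]2C(C)(C)CCC[C@]2(C)[C@@H](/C=C/C(C)=O)[C@](C)([O:4][C:2](=O)C(C)C)[C@H]1O.CC(=O)[OH:5].c1c[n:1]ccc1N1CCCC1`

The drawing shows an acyl transfer from an acyl pyridinium ion to an alcohol, with a carboxylate taking the proton.

What do the structures show around the reacting atoms? In the substrate, O4 carries H4 and sits on a ring carbon that bears a methyl group and no hydrogen. One neighbour of that ring carbon bears a second hydroxyl group, which stands unchanged in the product; the other neighbour bears the side chain with the ketone. In the isobutyryl pyrrolidinopyridinium, C2 is a carbonyl carbon bonded to an isopropyl group and to N1, the ring nitrogen with the formal positive charge. The pyrrolidine ring stands opposite N1 on the pyridine ring. In the acetate, O5 carries the formal negative charge.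

Which bonds change? O4-C2 forms and H4-O5 forms; C2-N1 breaks and O4-H4 breaks. In the products, O4 carries the isobutyryl group, the acetate has become acetic acid, and N1 carries neither acyl group nor charge.

What stands open is the shape of the saddle point. How long are the contacts on C2 there, and where does H4 stand between O4 and O5?

What lengths do the breaking bonds have on the reactant side? The calculation yields O4-H4 of length 0.99 Å at the reactant end and a C2-N1 distance of 1.47 Å at the start of the path.

And at the transition state? The computed structure has O4-C2 at 1.90 Å and H4-O5 at 1.08 Å and C2-N1 at 1.54 Å and O4-H4 at 1.40 Å at the transition state.

What do the new bonds measure on the product side? There the structure has an O4-C2 distance of 1.35 Å at the path's end and an H4-O5 distance of 0.99 Å at the product end of the path.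

How much bonding do the saddle-point lengths carry? For this question, the Wiberg bond orders are those of GFN2-xTB. Around H4, the saddle point has a bond order of 0.21 for O4-H4 at the saddle point and a bond order of 0.61 for H4-O5. Around C2, the same structure has a bond order of 0.37 for O4-C2 and a bond order of 0.80 for C2-N1.

How high does this structure stand? For the energies, values are gas-phase electronic energy, counted from the minimum on the reactant side; at the start of the path the molecules form one complex. Both energies and geometries stem from a neural network potential, OrbMol v2. The potential stands in for ωB97M-V with def2-TZVPD. A small network taught on like steps at the potential's target DFT level adjusted the electronic energies and left the geometries unchanged. The step has a 13.3 kcal/mol barrier. The barrier is counted from one conformer and arrangement of the partners, and a lower one is not ruled out.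

And where do the products lie? For the whole step, the computation shows an energy change of -12.9 kcal/mol between the path's two minima, the products lying together as one complex. The electronic energies contain no zero-point energy, while a hydrogen moves in this step. A hydrogen bond that is not drawn joins the former H4 to a hydroxyl oxygen (three bonds from O4) at the end. The path ends with the pyridine off the carbon, and a shallow adduct in between cannot be ruled out at the reference level.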